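The problem as it is set: the reaction is `NC(=O)C[C@H:3]([OH:4])[CH3:9]>>[CH4:9].NC(=O)C[CH:3]=[O:4]`. How high is the barrier above the reactant, and where between the two sides does the transition state lie?

The saddle point and the energies at ωB97X-D3/def2-TZVP are those of the data set of Grambow, Pattanaik and Green: enthalpies in the gas phase, each side as the set optimised it, the molecules of a side together as one complex. The set checked that the motion of the imaginary mode fits the bonds that change and reports no path followed down from the saddle point. Bond orders (Wiberg, IAO basis) and IAO charges are ours, at B3LYP-D3(BJ)/def2-SVP on the set's geometries, as is any energy named at that level.

Which bonds change? The reactant `[CH3:9][C@@H:3]([OH:4])CC(N)=O` carries a hydroxyl group and a methyl group on the same carbon, C3. In the products H4 sits on the methyl carbon, so C9-H4 forms, while O4-H4 breaks and C9-C3 breaks. What remains is `NC(=O)C[CH:3]=[O:4]`, where C3-O4 rises to a double bond. The reacting atoms C3, O4, H4 and C9 form a ring of four atoms at the saddle point.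

How high should the barrier be? The forecaster reasoned that a hydrogen bridging two atoms over a tight angle would have poor orbital overlap. It reasoned that the amide group would do next to nothing for the reacting ring, and that the departing methyl group would have no stabilisation. A costly step was therefore expected.

The calculation gives a barrier of 82.4 kcal/mol above the reactant. On the barrier: the blind forecast of 85.0 kcal/mol for the barrier was 2.6 kcal/mol too high. The two sides differ by a 7.7 kcal/mol reaction energy. For the way back the calculation gives a reverse barrier above the products' complex that comes to 74.8 kcal/mol.

Where does H4 sit at the saddle point? The forecaster expected it roughly in the middle of its transfer. It reasoned that oxygen would grip the hydrogen more tightly, so that H4 should stand somewhat closer to O4 than to C9.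

The calculation places C9-H4 at 1.32 Å and O4-H4 at 1.36 Å and C9-C3 at 1.91 Å at the transition state. On the forming bond: the forecast of 1.45 Å for C9-H4 was 0.13 Å too long, which counts as a hit. On the breaking bond to oxygen: the forecast of 1.30 Å for O4-H4 was 0.06 Å too short, which counts as a hit.

How far has each bond come? In bond order, C9-H4 has made 32% of its change in bond order, and O4-H4 has made 76% of its change in bond order. For the carbon-carbon bond, C9-C3 has made 52% of its change in bond order. On the two bonds to H4: O4-H4 is further along than C9-H4 at the transition state.

What kind of transition state is this? Over the ring, the three forming and breaking bonds have made 53% of their change in bond order on average at the transition state.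

The answer: a barrier of 82.4 kcal/mol above the reactant at ωB97X-D3/def2-TZVP; a central transition state.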